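Two bonds have to form and two have to break in `CC[C:4]1=[CH:3][CH:12]=[C:13](C)[CH2:6][CH2:7]1.Cl[C:11]#[CH:1]>>CC[c:4]1[cH:3][cH:12][c:13](C)[cH:6][cH:7]1.Cl[CH:11]=[CH2:1]`: H6-C1 and H7-C11 form, H6-C6 and C7-H7 break. The step drawn here, read from left to right, is a transfer of two hydrogens from a cyclohexadiene to an alkyne, drawn as one step.

I start with the left side. The ring of `CC[C:4]1=[CH:3][CH:12]=[C:13](C)[CH2:6][CH2:7]1` has six atoms. C4 carries the ethyl group and C13 carries the methyl group. The ring's two double bonds are C4-C3 and C12-C13. C6 and C7 are neighbours in the ring, and each holds a hydrogen that has to go: H6 on C6, H7 on C7. In `[CH:1]#[C:11]Cl`, C1 and C11 share a triple bond. C11 carries the chlorine and C1 carries one hydrogen.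

Now the right side. In `[CH2:1]=[CH:11]Cl`, C1-C11 is a double bond, the former H6 stands on C1 and the former H7 stands on C11. In `CC[c:4]1[cH:3][cH:12][c:13](C)[cH:6][cH:7]1`, the ring still has six atoms, all six ring bonds are drawn alike, and H6 and H7 are gone from it. So H6 crosses from C6 to C1, and H7 crosses from C7 to C11. I commit to that map of the atoms.

I fix the convention now: energies are given in electronic energy at B3LYP-D3(BJ)/def2-SVP in the gas phase and a barrier is counted from the complex of the two partners, unless something else is named. And charges are IAO charges and bond orders are Wiberg bond orders in the IAO basis.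

How high is the barrier? The calculation gives a barrier of 26.0 kcal/mol at B3LYP-D3(BJ)/def2-SVP in the gas phase, in electronic energy, above the complex of the two partners. Beside it stands a barrier of 35.7 kcal/mol at ωB97M-V/def2-TZVP//B3LYP-D3(BJ)/def2-SVP in the gas phase, in electronic energy, above the complex of the two partners.

Where does the transition state lie? 46% of the stretch of the path in which the bonds change lies before the transition state. How far have the bonds come there? Judged by how far the bond changes have come at the transition state, 31% on average (under 40% early, over 60% late), the transition state is early; the per cent of the stretch says where it lies on the way, which is another measure. I look at H6-C1 and H7-C11 at that spot, then at H6-C6 and C7-H7. 46% of the way along the stretch of the path in which the bonds change, the electronic energy at B3LYP-D3(BJ)/def2-SVP in the gas phase lies 26.0 kcal/mol above the complex of the two partners; H6-C1 measures 1.55 Å (bond order 0.28), H7-C11 measures 1.55 Å (0.28), H6-C6 measures 1.23 Å (0.64), C7-H7 measures 1.23 Å (0.64).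

Do H6-C6 and C7-H7 change together, and H6-C1 and H7-C11? Along the path H6-C6 and C7-H7 change together, and along the path H7-C11 and H6-C1 change together.

I go on and read H6-C1 and H7-C11 again, with H6-C6 and C7-H7 beside them. 99% of the way along the stretch of the path in which the bonds change, the electronic energy at B3LYP-D3(BJ)/def2-SVP in the gas phase lies 34.2 kcal/mol below the complex of the two partners; H6-C1 measures 1.09 Å (bond order 0.90), H7-C11 measures 1.08 Å (0.88), H6-C6 measures 1.94 Å (0.04), C7-H7 measures 1.78 Å (0.06).

At 99% of that stretch the path is not yet at its end: the energy there lies 26.4 kcal/mol above the minimum at the product end of the path. The calculation finds a -60.6 kcal/mol reaction energy at B3LYP-D3(BJ)/def2-SVP in the gas phase, in electronic energy, between the minima at the two ends of the path.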